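To break in `C[C@@:6]1(c2ccccc2)[CH:7]=[CH:1][CH2:9][S:8]1(=O)=O>>C/[C:6](c1ccccc1)=[CH:7]/[CH:1]=[CH2:9].O=[S:8]=O`: C6-S8 and C9-S8; to make between new pairs of atoms: none. As drawn, from left to right, this step is a cheletropic loss of sulfur dioxide from a 3-sulfolene to a diene. The left side is one molecule, a five-membered ring of four carbons and one sulfur. S8 is the ring's sulfur, with two oxo oxygens on it, and its two ring bonds are the two that break. C6, at one end of that pair, is a quaternary carbon bearing a methyl group and a phenyl group, and it is drawn as a stereocentre. C9, at the other end, is a methylene carbon with two hydrogens. Between them lies the ring's one double bond, C7-C1. The right side is two molecules. One is the open-chain diene `[CH2:9]=[CH:1]/[CH:7]=[C:6](/C)c1ccccc1`, which holds all four ring carbons. C6-C7 rises to a double bond, C1-C9 rises to a double bond, and C7-C1 drops to a single bond. C6 and C9 are the two ends of the diene. The C6-C7 double bond is drawn with the methyl group trans to C1. The other molecule is sulfur dioxide, `O=[S:8]=O`, in which S8 has its two oxygens and is bonded to no carbon. Energies, geometries and harmonic frequencies alike come from B3LYP-D3(BJ)/def2-SVP, gas phase; both reaction energies are differences between the separate, relaxed molecules of the two sides, product side less reactant side; the class is one in which one molecule becomes two. In electronic energy the reaction energy is 6.8 kcal/mol, with zero-point energy 3.2 kcal/mol: this step's correction comes to -3.6 kcal/mol. The correction is a change in zero-point energy, the energy that every vibration keeps even at absolute zero: two molecules made from one have fewer vibrations together than the one had. Whatever the class, over 8,144 computed steps in which one molecule becomes two, the largest with 24 non-hydrogen atoms, the corrections centre on a median of -3.8 kcal/mol, with four in five between -5.0 kcal/mol and -2.4 kcal/mol; without a class to go by, the estimate is the electronic reaction energy less 3.8 kcal/mol, give or take 1.4 kcal/mol. Among 493 counted steps of this class the median correction is -3.5 kcal/mol; -3.8 kcal/mol to -3.2 kcal/mol holds four in five; the step told here stands inside that range. The class's rule gives a further step's reaction energy with zero-point energy as its electronic reaction energy less 3.5 kcal/mol, give or take 0.3 kcal/mol, that range's farthest reach from its median; the margins told here describe the correction's spread, not the reaction energy's accuracy. For this step the coarser estimate is 3.0 kcal/mol, the computed value 3.2 kcal/mol: 0.2 kcal/mol away, inside the coarser rule's margin of 1.4 kcal/mol. By the class's median, 6.8 kcal/mol less 3.5 kcal/mol, the estimate for this step is 3.3 kcal/mol: a gap of 0.1 kcal/mol to the computed 3.2 kcal/mol, inside the class's margin of 0.3 kcal/mol; on this step the class's rule is the closer of the two. On the same geometries the more reliable ωB97M-V/def2-TZVP gives this step an electronic reaction energy of +14.1 kcal/mol.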